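The forecaster could see the structures of the two partners, the bonds that change, the level and the medium. It could see no number from the calculation, neither a barrier nor a length. The step as drawn is `OC[CH:4][N:7](CC[C@@]1(c2ccccc2)C(c2c(c(c(Cl)c(c2)OC)Cl)C1=O)=O)C.C(#N)[CH:1]=[CH2:9]>>[CH:1]([CH2:9][C@@H:4](CO)[N:7](CC[C@@]1(C(=O)c2c(C1=O)cc(c(Cl)c2Cl)OC)c1ccccc1)C)C#N`. As drawn, the step is an addition of a carbon radical to an alkene that carries an acceptor group. In the substrate, C4 is drawn as a carbon radical with one hydrogen, and it is joined to N7 and to a hydroxymethyl group. N7 also carries a methyl group and a two-carbon chain running to the ring with the two ketone groups. The acrylonitrile has a terminal methylene carbon, C9, joined by a double bond to C1, and C1 bears the cyano group. C4-C9 forms, C9-C1 falls to a single bond, and the product has its radical centre on C1.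

The forecaster reasoned that the lone pair on N7 would raise the energy of the singly occupied orbital at C4. It concluded that this radical should be strongly nucleophilic. Acrylonitrile should offer a low-lying acceptor orbital and an open terminal carbon. The polar match should be very good, with partial charge transfer to the alkene in the transition state. The forecaster expected a clearly exothermic addition and an early transition state with a long forming bond. For the barrier, the forecaster assumed that dispersion and attraction to the cyano group would bind the associated partners. Some of that binding should be given up to reach the attacking orientation. Stiffening of soft modes should add to the free energy as well. The forecaster concluded with one value for the barrier and one for C4-C9 at the saddle point.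

For the energies that come next, barriers count from the complex of both partners, in gas-phase free energy (298 K, 1 atm, low modes treated after Grimme). The neural network potential OrbMol v2 gave the energies and geometries.

The calculation assigns the step a barrier of 4.8 kcal/mol, and the blind guess of 7.5 kcal/mol for the barrier lay 2.7 kcal/mol too high. Beside this barrier stands a reaction energy that comes to -13.9 kcal/mol from one end of the path to the other. Only one starting conformer and arrangement of the partners was followed.

The geometries come next. For the two alkene carbons, the optimised structures have a C9-C1 separation of 1.33 Å at the start of the path, C9-C1 at 1.37 Å in the transition structure and C9-C1 at 1.48 Å at the path's end. For the bond between the radical carbon and the nitrogen, they have an N7-C4 distance of 1.37 Å at the start of the path, N7-C4 at 1.36 Å in the transition structure and N7-C4 at 1.45 Å at the end of the path. The product geometry has a C4-C9 length of 1.56 Å in the path's last minimum. Turning to the saddle point, the optimised structure has C4-C9 measuring 2.29 Å at the saddle point, and the forecast of 2.38 Å for C4-C9 proved 0.09 Å too long. The potential was fitted to ωB97M-V in def2-TZVPD.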